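We have the same two starting structures on the board, `CCC/C(C)=[S+]/[O-]` and `C#CC(C)C`, and two ways of joining them. What differs between the paths is which end goes to which end.

Let us read the drawing carefully. In `CCC/[C:8](C)=[S+:2]/[O-:7]`, C8 carries a propyl group and a methyl group and has a double bond to S2. S2 carries the formal positive charge and is bonded to O7, which carries the formal negative charge. In `CC(C)[C:1]#[CH:3]`, C1 bears the isopropyl group and has a triple bond to C3, and C3 bears a hydrogen. New bonds go from C8 and O7 to the two carbons of the triple bond, and there are two pairings.

On the substituted carbon at carbon path, `CCC/[C:8](C)=[S+:2]/[O-:7].CC(C)[C:1]#[CH:3]>>CCC[C@@:8]1(C)[S:2][O:7][CH:3]=[C:1]1C(C)C`, C8-C1 forms and O7-C3 forms. The carbon with the isopropyl group ends up bonded to C8, and the carbon with the hydrogen ends up bonded to O7.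

On the substituted carbon at oxygen path, `CCC/[C:8](C)=[S+:2]/[O-:7].CC(C)[C:1]#[CH:3]>>CCC[C@:8]1(C)[S:2][O:7][C:1](C(C)C)=[CH:3]1`, C8-C3 forms and O7-C1 forms. Here the carbon with the isopropyl group ends up bonded to O7, and the carbon with the hydrogen ends up bonded to C8.

Each pairing gives a ring of five atoms holding C8, S2, O7, C1 and C3, and C8-S2 drops to a single bond and C1-C3 to a double bond in both. At either transition state the reacting atoms form a ring of five atoms.

So we have three open questions. How far have the new bonds come at each transition state? Do the two new bonds keep pace on each path? And which pairing has the smaller barrier?

We need two conventions on the board. By bond order is meant the Wiberg bond order in the IAO basis, at B3LYP-D3(BJ)/def2-SVP. Barriers are counted from the separated molecules; unless something else is named they are given in electronic energy, in the gas phase, at ωB97M-V/def2-TZVP//B3LYP-D3(BJ)/def2-SVP.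

We take the substituted carbon at carbon path and look at its saddle point. C8-C1 stands at 32% of its change in bond order at the transition state of the substituted carbon at carbon path, and O7-C3 stands at 32% of its change in bond order. Set next to each other, at the transition state of the substituted carbon at carbon path, C8-C1 and O7-C3 are about equally far along. This path has a barrier of 15.9 kcal/mol in electronic energy above the separated molecules at B3LYP-D3(BJ)/def2-SVP in the gas phase on the substituted carbon at carbon path.

Now we turn to the substituted carbon at oxygen path, with its own pair of new bonds. C8-C3 stands at 36% of its change in bond order at the transition state of the substituted carbon at oxygen path, and O7-C1 stands at 23% of its change in bond order. This path has a barrier of 13.0 kcal/mol in electronic energy above the separated molecules at B3LYP-D3(BJ)/def2-SVP in the gas phase on the substituted carbon at oxygen path.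

Let us write the two paths next to each other. From the substituted carbon at oxygen path to the substituted carbon at carbon path the barrier in electronic energy above the separated molecules at ωB97M-V/def2-TZVP//B3LYP-D3(BJ)/def2-SVP in the gas phase goes up by 3.1 kcal/mol, from 23.0 kcal/mol to 26.1 kcal/mol. With both paths on the board, the substituted carbon at oxygen path is favoured over the substituted carbon at carbon path, of the paths computed.

What sets the two saddle points apart? We begin with how evenly each pair of new bonds moves. The synchronicity at the transition state of the substituted carbon at oxygen path, 0.77, is smaller than that at the transition state of the substituted carbon at carbon path, 0.99.

How far have the pairs come on average? The mean share of their change in bond order that the two forming bonds have made at the transition state of the substituted carbon at oxygen path, 30%, and that at the transition state of the substituted carbon at carbon path, 32%, are about the same.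

And where do the saddle points stand along their paths? The transition state is early in both paths.

One more question stays open on the board: what do the two closed rings come to, measured against the starting molecules? The reaction energy in electronic energy between the separate, relaxed molecules of the two sides at ωB97M-V/def2-TZVP//B3LYP-D3(BJ)/def2-SVP in the gas phase on the substituted carbon at oxygen path, -50.0 kcal/mol, is lower than that on the substituted carbon at carbon path, -45.3 kcal/mol.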